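What can the drawing vouch for, before any energy is quoted? Here is the step: `FC(F)[N+:2]([CH-:5][CH:1]=[CH2:6])=[CH2:4]>>FC(F)[N:2]1[CH:5]=[CH:1][CH2:6][CH2:4]1`. The difluoromethyl group stands on N2, which bears the positive formal charge and a double bond to the methylene end C4. C5, also on N2, bears the negative formal charge and is joined to C1. C1 carries a double bond to a second methylene end, C6. C4 and C6 are both free of substituents. The product `FC(F)[N:2]1[CH:5]=[CH:1][CH2:6][CH2:4]1` holds a five-membered ring of one nitrogen and four carbons, with no formal charge left. C4-C6 is the new bond. C5-C1 rises to a double bond, while C1-C6 and N2-C4 each drop to a single bond.

As drawn, from left to right, this step is a 1,5-electrocyclisation of a C-vinyl azomethine ylide.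

A careful reader now has two questions. How high is the saddle point between these structures? And which of the possible numbers is meant when somebody answers? A barrier quoted with its terms unnamed tells us nothing, so the terms come next. The level is ωB97M-V/def2-TZVP//B3LYP-D3(BJ)/def2-SVP in the gas phase and the energies are given in electronic energy, unless something else is named; a barrier is counted from the reactant at its lowest located minimum. On these terms, the closing carbons have to cross a barrier in electronic energy above the reactant at its lowest located minimum at ωB97M-V/def2-TZVP//B3LYP-D3(BJ)/def2-SVP in the gas phase that comes to 6.7 kcal/mol.

Does that number stay put when the method changes? To test this, keep the geometries and replace the level alone. On the geometries optimised at B3LYP-D3(BJ)/def2-SVP, the saddle point's and those of the minima on both sides, the barrier in electronic energy above the reactant at its lowest located minimum in the gas phase comes to 8.2 kcal/mol at B3LYP-D3(BJ)/def2-SVP, 7.5 kcal/mol at B3LYP/6-31G(d), 7.0 kcal/mol at B3LYP-D3(BJ)/6-31G(d), 7.3 kcal/mol at ωB97X-D/6-311+G(d,p) and 6.7 kcal/mol at ωB97M-V/def2-TZVP. How far does each alternative stand from the level that produced the geometries? Take the three comparisons in turn. Set against B3LYP-D3(BJ)/def2-SVP, B3LYP/6-31G(d)//B3LYP-D3(BJ)/def2-SVP moves the barrier, counted from the reactant at its lowest located minimum, by 0.7 kcal/mol, which counts as about the same, both in electronic energy in the gas phase. Next, set against B3LYP-D3(BJ)/def2-SVP, ωB97X-D/6-311+G(d,p)//B3LYP-D3(BJ)/def2-SVP moves the barrier, counted from the reactant at its lowest located minimum, by 0.9 kcal/mol, which counts as about the same, both in electronic energy in the gas phase. Then, set against B3LYP-D3(BJ)/def2-SVP, B3LYP-D3(BJ)/6-31G(d)//B3LYP-D3(BJ)/def2-SVP lowers the barrier, counted from the reactant at its lowest located minimum, by 1.2 kcal/mol, both in electronic energy in the gas phase.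

One variable is still untested: does a surrounding continuum move the saddle point? Two solvents were tried, each with two models. Start with the first solvent. Going from the gas phase to a conductor-like polarizable continuum model of acetonitrile at B3LYP-D3(BJ)/def2-SVP, in electronic energy, moves the barrier, counted from the reactant at its lowest located minimum, by 0.1 kcal/mol, which counts as about the same. Its second model gives a further answer: going from the gas phase to the SMD (solvation model based on density) continuum model of acetonitrile at B3LYP-D3(BJ)/def2-SVP, in electronic energy, moves the barrier, counted from the reactant at its lowest located minimum, by 0.7 kcal/mol, which counts as about the same. Now take the other solvent. Going from the gas phase to a conductor-like polarizable continuum model of toluene at B3LYP-D3(BJ)/def2-SVP, in electronic energy, moves the barrier, counted from the reactant at its lowest located minimum, by 0.1 kcal/mol, which counts as about the same. Again a second model adds its answer: going from the gas phase to the SMD (solvation model based on density) continuum model of toluene at B3LYP-D3(BJ)/def2-SVP, in electronic energy, moves the barrier, counted from the reactant at its lowest located minimum, by 0.5 kcal/mol, which counts as about the same.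

That leaves the last thing to be checked: where does the step lead, once the ring has closed?

The step has a reaction energy of -45.6 kcal/mol in electronic energy between the minima at the two ends of the path at B3LYP-D3(BJ)/def2-SVP in the gas phase. The step shows a reaction energy of -53.7 kcal/mol in electronic energy between the minima at the two ends of the path at ωB97M-V/def2-TZVP//B3LYP-D3(BJ)/def2-SVP in the gas phase.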